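`Br[C:3](=[CH2:1])[CH:6]=[O:9].CCO[CH:2]=[CH2:5]`

Bonds to make: C1-C5 and O9-C2, in `Br[C:3](=[CH2:1])[CH:6]=[O:9].CCO[CH:2]=[CH2:5]>>CCO[C@@H:2]1[O:9][CH:6]=[C:3](Br)[CH2:1][CH2:5]1`. As drawn, from left to right, this step is a hetero-Diels-Alder reaction of a heterodiene with an alkene. The heterodiene is `Br[C:3](=[CH2:1])[CH:6]=[O:9]`: the methylene carbon C1 is double-bonded to C3, C3 carries the bromine and is joined to the aldehyde carbon C6, and C6 is double-bonded to O9. The alkene is `CCO[CH:2]=[CH2:5]`, ethyl vinyl ether: C2 carries the ethoxy oxygen and one hydrogen, and is double-bonded to the methylene end C5. Along the heterodiene chain, C1-C3 drops to a single bond, C6-O9 drops to a single bond, and C3-C6 rises to a double bond. In the alkene, C5-C2 drops to a single bond. New in `CCO[C@H:2]1[CH2:5][CH2:1][C:3](Br)=[CH:6][O:9]1` is a six-membered ring with one oxygen, O9: C2 now bears O9, ethoxy, C5 and its hydrogen and is a stereocentre, C1 and C5 are ring methylenes, and C3 keeps its bromine. At the saddle point the reacting atoms form a ring of six atoms, and this transition state is endo, with ethoxy as the reference group. One level throughout, B3LYP-D3(BJ)/def2-SVP, gas phase, geometries and harmonic frequencies included; in this class two molecules meet at the saddle point; each barrier is taken from the separated molecules. Vibrations keep half a quantum each even at absolute zero: the zero-point energy; its change on the way to the saddle point goes into the barrier. In electronic energy the barrier is 7.4 kcal/mol, with zero-point energy 9.3 kcal/mol: this step's correction comes to +1.9 kcal/mol. In the 153 steps counted for this class the median correction is +1.7 kcal/mol, four in five from +1.4 kcal/mol to +2.0 kcal/mol; this step's correction lies inside that range. A margin of 0.3 kcal/mol around the electronic barrier plus 1.7 kcal/mol took in at least four in five of these steps: keep it for a further step. 7.4 kcal/mol plus 1.7 kcal/mol makes 9.1 kcal/mol; computed: 9.3 kcal/mol; the gap, 0.2 kcal/mol, lies inside the margin. This step's electronic barrier is better taken from ωB97M-V/def2-TZVP, which on the same geometries gives 15.0 kcal/mol.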